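`C[Si](C)(C)[C:1]([CH:2]=[CH2:8])=[CH2:9].N#C/[CH:7]=[CH:6]/Cl`

Both reactions start from the same dienophile, `N#C/C=C/Cl`, and from a diene built on the same four carbons, C9, C1, C2 and C8. With a trimethylsilyl group on C1 the reaction as drawn is `C[Si](C)(C)[C:1]([CH:2]=[CH2:8])=[CH2:9].N#C/[CH:7]=[CH:6]/Cl>>C[Si](C)(C)[C:1]1=[CH:2][CH2:8][C@@H:6](Cl)[C@H:7](C#N)[CH2:9]1`. With a 4-fluorophenyl group on C1 the diene is `[CH2:8]=[CH:2][C:1](=[CH2:9])c1ccc(F)cc1`, and everything else stays as it was. In each case two new bonds form, C8-C6 and C9-C7, and a six-membered ring closes, with the chlorine on C6 and the cyano group on C7. In the ring, C2-C1 rises to a double bond, while C1-C9, C8-C2 and C6-C7 drop to a single bond.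

The one change is the group on C1. C1 gains no new bond to the dienophile, but it is a diene carbon whose own bonds are rearranged, and it sits right next to C9, which does gain one. For a chemist choosing between these two dienes, a few plain questions come up. How high is the barrier with each group? What happens at the new bond beside the changed group, and what at the new bond on the other end of the diene? Where does each reaction end up?

Unless the sentence names something else, read every energy as electronic energy at ωB97M-V/def2-TZVP on geometries from B3LYP-D3(BJ)/def2-SVP in the gas phase and every barrier as measured from the separated molecules. On the barrier, going from the trimethylsilyl member to the 4-fluorophenyl member raises the barrier in electronic energy above the separated molecules at ωB97M-V/def2-TZVP//B3LYP-D3(BJ)/def2-SVP in the gas phase by 1.7 kcal/mol, from 17.2 kcal/mol to 18.9 kcal/mol.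

Now the transition state of each member. Each optimised structure has the reacting atoms in a ring of six atoms, endo with respect to the cyano group. C9 stands beside the changed group. The bonds to ask about are C9-C7 and, at the other end of the diene, C8-C6: how long is each? For the trimethylsilyl member, C8-C6 at the transition state of the trimethylsilyl member, 2.21 Å, is shorter than C9-C7, 2.32 Å. Turning to the 4-fluorophenyl member, C8-C6 at the transition state of the 4-fluorophenyl member, 2.23 Å, is shorter than C9-C7, 2.30 Å.

Bond orders come in next, and the bond orders are of Wiberg's kind, in the IAO basis, at B3LYP-D3(BJ)/def2-SVP. How far has each new bond come? In the calculation, at the transition state of the 4-fluorophenyl member, C8-C6 and C9-C7 are about equally far along. Setting the pair side by side, the two members are about the same in the C8-C6 distance, the C9-C7 distance, the share of its change in bond order that C8-C6 has made and the share of its change in bond order that C9-C7 has made, all at the transition state. As for the place of the saddle point on the path, the transition state is early in both members.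

Where does the step end? The reaction energy in electronic energy between the separate, relaxed molecules of the two sides at ωB97M-V/def2-TZVP//B3LYP-D3(BJ)/def2-SVP in the gas phase for the trimethylsilyl member, -51.9 kcal/mol, is lower than that for the 4-fluorophenyl member, -50.7 kcal/mol.

The barriers can also be read on the method used for the geometries, and there the barrier in electronic energy above the separated molecules at B3LYP-D3(BJ)/def2-SVP in the gas phase for the 4-fluorophenyl member, 11.9 kcal/mol, is higher than that for the trimethylsilyl member, 10.0 kcal/mol.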